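Start at the reactant end of the path, where no bond has begun to change and both partners are still whole: `CC(C)(C)[S:7]C.C[C:1](=[O:6])[O:2][OH:4]>>CC(C)(C)[S@@:7](C)=[O:4].C[C:1]([OH:6])=[O:2]`. As drawn, from left to right, this step is an oxidation of a sulfide or thiophene at sulfur by a peracid.

Left-hand partner first: `C[S:7]C(C)(C)C`, tert-butyl methyl sulfide. Its sulfur, S7, carries two carbon groups and nothing else, a methyl group on one side and a tert-butyl group on the other. The carbon that joins the tert-butyl group to S7 bears three methyl groups and no hydrogen. As drawn, S7 has no oxygen on it and no formal charge.

Now the other partner: `C[C:1](=[O:6])[O:2][OH:4]`, peracetic acid. Reading along it from the methyl group: C1 bears that methyl group, has a double bond to O6 and a single bond to O2. O2 is joined to O4 by a single bond, and O4 carries H4. The reacting atoms of this molecule make one unbroken chain, O6, C1, O2, O4, H4, and the methyl group on C1 is the one substituent on that chain.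

What has to change: two bonds form and two break. S7-O4 forms, a new bond from sulfur to the outer oxygen of the peroxide unit. H4-O6 forms as well, which puts the hydrogen on the former carbonyl oxygen. O4-H4 breaks, and O4-O2 breaks. O4 ends with neither of its old bonds and sits on sulfur alone, while H4 stays with the acid fragment. Inside that fragment the two oxygens on C1 trade roles: O2-C1 rises to a double bond and C1-O6 drops to a single bond.

Right-hand side, then. The sulfoxide `C[S@@:7](=[O:4])C(C)(C)C` has S7 holding its methyl group, its tert-butyl group and O4, the last drawn with a double bond, and it is drawn with a fixed configuration at sulfur. The other product, `C[C:1](=[O:2])[OH:6]`, is acetic acid: C1 with its methyl group, O2 as the carbonyl oxygen, and O6 as the hydroxyl oxygen bearing H4. All six bond changes belong to this one step, and the path runs from its saddle point out to both of these ends.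

At B3LYP-D3(BJ)/def2-SVP in the gas phase: electronic energies, counted from the complex of the two partners; a bond's progress is the share made of its change in Wiberg bond order between the path's two ends. 12.2 kcal/mol is the barrier, -43.4 kcal/mol the reaction energy. At the saddle point S7-O4 measures 2.20 Å (bond order 0.41), H4-O6 measures 1.70 Å (bond order 0.12), O4-H4 measures 1.00 Å (bond order 0.74) and O4-O2 measures 1.80 Å (bond order 0.54). At the saddle point the four forming and breaking bonds have come 24% of their way on the mean; its class, 74 steps computed alike, has a median of 26%, with eight of ten from 22% to 32%: this step lies inside that span. Halved at the median of their reaction energies, -41.7 kcal/mol, these steps show a median of 24% at the saddle points of the more downhill half and of 28% in the other half: in this class the bonds have come less far at the saddle points of the more downhill steps; this step is of the more downhill half. Three classes, computed alike and ordered by their median reaction energies, each with that median and, behind it, the median of how far the bonds have come at its saddle points: this step's own class, 74 steps: -41.7 kcal/mol, 26%; 174 steps of the kind a 6 pi electrocyclic ring closure: -22.7 kcal/mol, 40%; 528 steps of the kind a [1,5]-sigmatropic hydrogen shift: -3.2 kcal/mol, 49%. In this step's class the bonds have come within 6 points of the class's median in eight of ten or more of the steps: so much to allow for on a next step of the class; less far the more downhill that next step is. A basis as small as def2-SVP describes oxidised sulfur poorly. For steps of this kind the more reliable ωB97M-V/def2-TZVP puts the reaction energy about 10 kcal/mol lower than B3LYP-D3(BJ)/def2-SVP does, which would make it about -53 kcal/mol for this step. At ωB97M-V/def2-TZVP the median reaction energy for this step's class would be about -52 kcal/mol in place of -41.7 kcal/mol.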